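In `CC(C)[N+:2]([BH3-:7])=[C:9](C)C>>CC(C)[N:2]([BH2:7])[CH:9](C)C`, H7-C9 is the bond to be made and B7-H7 the bond to be broken. As drawn, from left to right, this step is a hydride shift from boron to carbon in the Lewis adduct of a borane and an imine. The step starts from the Lewis adduct of the borane and the imine, and the B-N bond stays; the saddle point and the path are computed here for that adduct alone, in the gas phase. The reactant carries its formal charges on neighbouring atoms: a positive charge on N2 and a negative charge on B7. N2 bears an isopropyl group and is joined to B7 by a single bond and to C9 by a double bond. C9 bears two methyl groups, and B7 bears three hydrogens, H7 among them. In the product both formal charges are gone, and C9-N2 drops to a single bond. C9 now carries the former H7 and its two methyl groups, and N2 bears two isopropyl groups. B7, with two hydrogens, has three bonds as drawn in the product, and N2 has three as well. A solvent model enters by single points alone, on the geometries optimised in the gas phase; one level serves throughout, B3LYP-D3(BJ)/def2-SVP, and the energies are electronic; barriers are heights above the reactant at its lowest located minimum. For this step the calculation gives a barrier of 27.0 kcal/mol in the gas phase and of 29.5 kcal/mol in a conductor-like polarizable continuum model of acetonitrile, and the shift is +2.5 kcal/mol. In the class as counted, 108 steps, the median shift of the barrier is +2.7 kcal/mol; eight of ten lie between +1.9 kcal/mol and +3.3 kcal/mol; this step is one of the counted; it lies within that span. Turning to a further step of this class, add 2.7 kcal/mol to the value in the gas phase, and the result estimates that step's barrier in the conductor-like model of acetonitrile; the margin on that is 0.8 kcal/mol, the span's greatest distance from the median; what the margin covers is the shift's spread among the counted steps, not a model's error. Carried out on this step, the rule gives 27.0 kcal/mol plus 2.7 kcal/mol, that is 29.7 kcal/mol; the calculation in the conductor-like model of acetonitrile gives 29.5 kcal/mol, so that 0.2 kcal/mol lies between the two, inside the margin; without the 2.7 kcal/mol of the rule the gap is 2.5 kcal/mol.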